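Exam question: for the step `C[C:8]#[N+:4][N-:7]/[CH:5]=[C:2](/Br)[CH3:9]>>C/[CH:8]=[N:4]/[N:7]=[CH:5]\[C:2](Br)=[CH2:9]`, what barrier does each level of theory give on one set of optimised structures, and how far does each value lie from the value at the level of those structures?

C8 carries a methyl group and a triple bond to N4, which bears the positive charge. N7, next to it, bears the negative charge and is joined to the vinyl carbon C5. C5 is double-bonded to C2, and C2 carries a bromine atom and the methyl carbon C9, which holds H9. As drawn, H9-C8 forms and H9-C9 breaks. C9-C2 rises to a double bond, and C5-N7 rises to a double bond as well. C2-C5 drops to a single bond, and N4-C8 goes from triple to double.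

The step drawn here, read from left to right, is a [1,6] shift of hydrogen from a methyl group, cis to the dipole on the far carbon of the vinyl group, to the nitrile carbon of an N-vinyl nitrile imine, giving an azine. This shift is one of two rival steps of this nitrile imine, and this calculation does not show it to beat the other, ring closure to a 4H-pyrazole.

The saddle point and the minima on both sides were optimised at B3LYP-D3(BJ)/def2-SVP, and every other level is a single point on those structures. How high is the barrier at each level, and how far does each value lie from the starting value?

The setting, unless another is named: electronic energy, B3LYP-D3(BJ)/def2-SVP, the gas phase, with a barrier measured from the reactant at its lowest located minimum. The step has a barrier that comes to 24.6 kcal/mol in electronic energy above the reactant at its lowest located minimum at B3LYP-D3(BJ)/def2-SVP in the gas phase. The first single point changes the basis set and gives a barrier that comes to 25.0 kcal/mol in electronic energy above the reactant at its lowest located minimum at B3LYP-D3(BJ)/def2-TZVP//B3LYP-D3(BJ)/def2-SVP in the gas phase. The second changes the functional and yields a barrier that comes to 23.9 kcal/mol in electronic energy above the reactant at its lowest located minimum at PBE0-D3(BJ)/def2-SVP//B3LYP-D3(BJ)/def2-SVP in the gas phase. The third, with another functional again, yields a barrier that comes to 25.8 kcal/mol in electronic energy above the reactant at its lowest located minimum at ωB97X-D/def2-SVP//B3LYP-D3(BJ)/def2-SVP in the gas phase.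

Where does the product lie at each of these levels? The structures as optimised come with a reaction energy of -16.5 kcal/mol in electronic energy between the reactant and the product, each at its lowest located minimum at B3LYP-D3(BJ)/def2-SVP in the gas phase. The single point with the changed basis set gives a reaction energy of -17.8 kcal/mol in electronic energy between the reactant and the product, each at its lowest located minimum at B3LYP-D3(BJ)/def2-TZVP//B3LYP-D3(BJ)/def2-SVP in the gas phase. The second single point yields a reaction energy of -15.2 kcal/mol in electronic energy between the reactant and the product, each at its lowest located minimum at PBE0-D3(BJ)/def2-SVP//B3LYP-D3(BJ)/def2-SVP in the gas phase. The third yields a reaction energy of -18.6 kcal/mol in electronic energy between the reactant and the product, each at its lowest located minimum at ωB97X-D/def2-SVP//B3LYP-D3(BJ)/def2-SVP in the gas phase.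

Now the shifts of the barrier, in the same sequence. For the changed basis set, from B3LYP-D3(BJ)/def2-SVP to B3LYP-D3(BJ)/def2-TZVP//B3LYP-D3(BJ)/def2-SVP the barrier, counted from the reactant at its lowest located minimum, moves by 0.4 kcal/mol: the two values count as about the same; both barriers are in electronic energy in the gas phase. For the second single point, from B3LYP-D3(BJ)/def2-SVP to PBE0-D3(BJ)/def2-SVP//B3LYP-D3(BJ)/def2-SVP the barrier, counted from the reactant at its lowest located minimum, moves by 0.7 kcal/mol: the two values count as about the same; both barriers are in electronic energy in the gas phase. For the third, from B3LYP-D3(BJ)/def2-SVP to ωB97X-D/def2-SVP//B3LYP-D3(BJ)/def2-SVP the barrier, counted from the reactant at its lowest located minimum, rises by 1.2 kcal/mol; both barriers are in electronic energy in the gas phase.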